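I start with what is drawn. One molecule is `CC(=O)[CH:6]=[N+:8]=[N-:1]`. C6 carries an acetyl group and one hydrogen. It is bonded to N8, which is bonded to the end nitrogen N1. The other molecule is `c1coc([C:7]#[CH:9])c1`. C7 carries a furan ring, joined through the ring carbon next to oxygen. C9 is the bare end of the triple bond and carries one hydrogen.

C6 and N1 are the two ends of one molecule. C7 and C9 are the two ends of the other. Two ends have to meet two ends, and I count two ways to pair them.

One way is `CC(=O)[CH:6]=[N+:8]=[N-:1].c1coc([C:7]#[CH:9])c1>>CC(=O)[C@H:6]1[N:8]=[N:1][C:7](c2ccco2)=[CH:9]1`. C6-C9 forms and N1-C7 forms. This is the substituted carbon at nitrogen path: the furyl-bearing carbon ends up bonded to N1. The other way is `CC(=O)[CH:6]=[N+:8]=[N-:1].c1coc([C:7]#[CH:9])c1>>CC(=O)[C@H:6]1[N:8]=[N:1][CH:9]=[C:7]1c1ccco1`. C6-C7 forms and N1-C9 forms. This is the substituted carbon at carbon path: the furyl-bearing carbon ends up bonded to C6, the carbon with the acetyl group. Each product holds a ring of five atoms. In both, C6-N8 drops to a single bond and the old triple bond ends up double.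

Which end of the triple bond goes to C6? The forecaster reasoned that C6 would carry the larger frontier coefficient and would be the more demanding end. The forecaster reasoned that the furan ring would polarise the triple bond. It reasoned that C9 would then carry the larger coefficient. It reasoned that C7 would be the more hindered carbon. The forecaster argued that the rival pairing would push the acetyl group and the furan ring toward each other. The forecaster expected that the substituted carbon at nitrogen path would have the lower barrier.

Energies now. What follows is electronic energy at ωB97M-V/def2-TZVP on geometries from B3LYP-D3(BJ)/def2-SVP in the gas phase, with each barrier counted from the separated molecules, wherever nothing else is named. The blind forecast that the substituted carbon at nitrogen path would have the lower barrier does not hold: the barrier in electronic energy above the separated molecules at ωB97M-V/def2-TZVP//B3LYP-D3(BJ)/def2-SVP in the gas phase on the substituted carbon at nitrogen path, 16.9 kcal/mol, and that on the substituted carbon at carbon path, 17.6 kcal/mol, are about the same.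

The gap between the two is the next thing I pin down. The barrier in electronic energy above the separated molecules at ωB97M-V/def2-TZVP//B3LYP-D3(BJ)/def2-SVP in the gas phase of the substituted carbon at carbon path and that of the substituted carbon at nitrogen path lie 0.7 kcal/mol apart, which counts as about the same. The substituted carbon at nitrogen path and the substituted carbon at carbon path lie too close to name a winner.

Now I go inside each saddle point. I want to know how far the new bonds have come. The bond orders are of Wiberg's kind, in the IAO basis, at B3LYP-D3(BJ)/def2-SVP. I take the pairing of C6 with C9 and N1 with C7. C6-C9 has covered 33% of the way to its product bond order at the transition state of the substituted carbon at nitrogen path, and N1-C7 has covered 23% of the way to its product bond order. Then the other pairing, C6 with C7 and N1 with C9. C6-C7 has covered 29% of the way to its product bond order at the transition state of the substituted carbon at carbon path, and N1-C9 has covered 28% of the way to its product bond order.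

I set the two saddle points side by side. The mean share of their change in bond order that the two forming bonds have made at the transition state of the substituted carbon at nitrogen path, 28%, and that at the transition state of the substituted carbon at carbon path, 28%, are about the same. The transition state is early in both paths. How evenly do the two new bonds share the work? The synchronicity at the transition state of the substituted carbon at carbon path, 0.99, is larger than that at the transition state of the substituted carbon at nitrogen path, 0.83.

Where do the two rings land? In the calculation, the ring with the furyl-bearing carbon on nitrogen comes to a reaction energy of -51.6 kcal/mol in electronic energy between the separate, relaxed molecules of the two sides at ωB97M-V/def2-TZVP//B3LYP-D3(BJ)/def2-SVP in the gas phase on the substituted carbon at nitrogen path. The other ring comes to a reaction energy of -52.6 kcal/mol in electronic energy between the separate, relaxed molecules of the two sides at ωB97M-V/def2-TZVP//B3LYP-D3(BJ)/def2-SVP in the gas phase on the substituted carbon at carbon path.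

One comparison of barriers remains. The barrier in electronic energy above the separated molecules at B3LYP-D3(BJ)/def2-SVP in the gas phase on the substituted carbon at nitrogen path, 13.5 kcal/mol, and that on the substituted carbon at carbon path, 13.6 kcal/mol, are about the same.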